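The groups on and next to the reacting atoms can be read straight off the drawing: `C[S@@:2](=O)[O:3][CH2:8][C:6](c1ccc(F)cc1)=[CH2:9]>>C[S@:2](=O)([CH2:9][C:6](c1ccc(F)cc1)=[CH2:8])=[O:3]`. The step drawn here, read from left to right, is a [2,3] rearrangement of an allyl sulfinate to an allyl sulfone. On the left, sulfur S2 carries a methyl group, a doubly bonded oxygen and the singly bonded oxygen O3, which links it to the methylene carbon C8. C8 is joined to C6, and C6 carries a para-fluorophenyl group and a double bond to the terminal methylene carbon C9. The sulfur and C9 stand at opposite ends of this chain, with O3, C8 and C6 between them. On the right, S2 has four neighbours: the methyl group, two doubly bonded oxygens and C9. The new bond C9-S2 forms. C8-O3 breaks. O3-S2 rises to a double bond, C6-C8 rises to a double bond, and C9-C6 drops to a single bond. At the saddle point the reacting atoms form a ring of five atoms. All barriers rest on electronic energies from B3LYP-D3(BJ)/def2-SVP; a solvent model enters by single points alone, on the geometries optimised in the gas phase; as its zero a barrier has the reactant at its lowest located minimum. This step has a barrier of 32.3 kcal/mol in a conductor-like polarizable continuum model of acetonitrile and one of 32.8 kcal/mol in the SMD (solvation model based on density) continuum model of acetonitrile, a shift of +0.5 kcal/mol with the change of model. Across the 96 steps counted in this class, the barrier shifts by a median of +0.5 kcal/mol, in eight of ten steps by +0.3 kcal/mol to +0.9 kcal/mol; this step belongs to those counted and lies within that span. If a further step of this class is in question, its barrier in the conductor-like model of acetonitrile plus 0.5 kcal/mol stands for the one in the SMD model of acetonitrile, plus or minus 0.4 kcal/mol (so far does the span reach from its median); the margin tells how well the one model's barrier can stand in for the other's, nothing on either model's accuracy; more than half of the median shift is margin here (0.4 kcal/mol of 0.5 kcal/mol): the direction carries to a further step, the size much less so. Put to this step, the rule gives 32.3 kcal/mol plus 0.5 kcal/mol, or 32.8 kcal/mol: to the tenth the barrier computed in the SMD model of acetonitrile; with nothing added the gap would be 0.5 kcal/mol.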